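`N[CH2:8]O.C[NH+:7]([O-:2])[CH3:1]`

Study notes: one step, two small molecules, a methyl group and a hydrogen changing places.

Read the groups off the drawing. C8 is a saturated carbon carrying an amino group, a hydroxyl group and two hydrogens, one of them H8. In the other partner, N7 bears a positive formal charge and has four substituents: one hydrogen, an unlabelled methyl group, the methyl group C1, and O2. O2 carries a negative formal charge and has N7 as its only neighbour.

The reaction as drawn is `N[CH2:8]O.C[NH+:7]([O-:2])[CH3:1]>>N[CH:8](O)[CH3:1].C[NH:7][OH:2]`.

Comparing the two sides: C8-C1 forms, O2-H8 forms, C1-N7 breaks, C8-H8 breaks. That makes two bonds formed and two broken. So the methyl group C1 goes from N7 to C8, and H8 goes from C8 to O2. C8 swaps a hydrogen for a methyl group and keeps its amino and hydroxyl groups. N7 keeps its hydrogen and its unlabelled methyl group, and O2 ends up as a hydroxyl group on N7. The formal charges on N7 and O2 are absent on the product side.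

Now the computed path, from the reactant end towards the product end. Conventions for these notes: the level is B3LYP-D3(BJ)/def2-SVP in the gas phase and the energies are given in electronic energy, unless something else is named; a barrier is counted from the complex of the two partners. Also, the bond orders are of Wiberg's kind, in the IAO basis and the charges are IAO charges. The path runs in one stage.

Where do C1 and H8 stand partway along the stretch in which the bonds change? At 50% of the stretch of the path in which the bonds change the electronic energy at B3LYP-D3(BJ)/def2-SVP in the gas phase is 66.8 kcal/mol above the complex of the two partners, with C8-C1 at 2.52 Å (bond order 0.11), O2-H8 at 1.42 Å (0.21), C1-N7 at 2.19 Å (0.53), C8-H8 at 1.19 Å (0.70).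

Where does the transition state lie? The transition state lies at 61% of the stretch of the path in which the bonds change.

How high is that saddle point? The calculation finds a 79.1 kcal/mol barrier in electronic energy above the complex of the two partners at B3LYP-D3(BJ)/def2-SVP in the gas phase. Beside it stands an 88.1 kcal/mol barrier in electronic energy above the complex of the two partners at ωB97M-V/def2-TZVP//B3LYP-D3(BJ)/def2-SVP in the gas phase.

How far have the four bonds come at the transition state? The four forming and breaking bonds have made 64% of their change in bond order at the transition state, on average: by that measure (under 40% early, over 60% late) it is late; where it lies on the way, in per cent of the stretch, is another measure.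

And where do N7 and O2 stand past the transition state? At 76% of the stretch of the path in which the bonds change the electronic energy at B3LYP-D3(BJ)/def2-SVP in the gas phase is 71.8 kcal/mol above the complex of the two partners, with C8-C1 at 2.24 Å (bond order 0.69), O2-H8 at 0.98 Å (0.75), C1-N7 at 2.42 Å (0.12), C8-H8 at 1.75 Å (0.10). In the calculation, at 76% of that stretch the path is not yet at its end: the energy there lies 89.4 kcal/mol above the minimum at the product end of the path. The computed step has a -17.6 kcal/mol reaction energy in electronic energy between the minima at the two ends of the path at B3LYP-D3(BJ)/def2-SVP in the gas phase.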